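Bonds to make in `[N-:2]=[N+:8]=[O:9].C[C:3]#[C:6]c1cccnc1>>C[c:3]1[n:2][n:8][o:9][c:6]1-c1cccnc1`: O9-C6 and N2-C3. The step drawn here, read from left to right, is a 1,3-dipolar cycloaddition of nitrous oxide to an alkyne. Nitrous oxide, `[N-:2]=[N+:8]=[O:9]`, is a three-atom chain: N2 at one terminus with a formal minus charge, N8 in the middle with a formal plus charge, and O9 at the other terminus, with double bonds from N8 to each neighbour as drawn. The alkyne, `C[C:3]#[C:6]c1cccnc1`, has a carbon substituent on each of its two triple-bonded carbons: C3 carries a methyl group, and C6 carries a pyridine ring, joined through the ring carbon next but one to the ring nitrogen. The oxygen terminus O9 bonds to C6, the carbon with the pyridine ring, and the nitrogen terminus N2 bonds to C3, the carbon with the methyl group. Nothing breaks outright: O9-N8 drops to a single bond, and the triple bond C6-C3 becomes a bond inside a ring. The formal charges on N2 and N8 are gone in the product as drawn. What is new in `C[c:3]1[n:2][n:8][o:9][c:6]1-c1cccnc1` is a five-membered ring of two carbons, two nitrogens and one oxygen, with C3 bearing the methyl group and N2, and C6 bearing the pyridine ring and O9. The two barriers told here count from the separated molecules; in this class two molecules meet at the saddle point; all at B3LYP-D3(BJ)/def2-SVP, geometries and harmonic frequencies too, as ideal gases at 298.15 K and 1 atm each. To the electronic barrier are added the changes in zero-point energy and thermal enthalpy and the entropy term, which is minus the temperature times the change in entropy. For this step the calculation gives 24.5 kcal/mol in electronic energy and 36.7 kcal/mol in free energy: its correction is +12.2 kcal/mol. Taken alone the entropy term amounts to +12.2 kcal/mol; joining two freely moving molecules into one unit at the saddle point trades translation and rotation for vibration. The class is counted over 119 steps: their median correction is +11.0 kcal/mol, and four in five of them fall between +10.5 kcal/mol and +12.3 kcal/mol; the step told here lies inside that range. To estimate a further step of this class, add 11.0 kcal/mol to its electronic barrier and expect to be within 1.3 kcal/mol, as for at least four in five counted steps. This step's own sum, 35.5 kcal/mol, misses the computed 36.7 kcal/mol by 1.2 kcal/mol: inside the margin.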